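Let us put the step on the board: `CCC[C:5]#[N+:9][S-:4].C[C:8]#[C:6]c1ncco1>>CCC[c:5]1[n:9][s:4][c:6](-c2ncco2)[c:8]1C`. We read the groups off the drawing. In one partner, a propyl chain sits on C5, C5 is triply bonded to N9, and N9 carries S4 as the terminal atom. The formal charges are positive on N9 and negative on S4. In the other partner, C8 carries a methyl group, C6 carries an oxazolyl ring, and a triple bond joins C8 and C6. Reading from left to right, C5-C8 forms and S4-C6 forms. The product is drawn with a new five-membered ring, and the propyl, methyl and oxazolyl groups all stay attached to it.

The step drawn here, read from left to right, is a 1,3-dipolar cycloaddition of a nitrile sulfide to an alkyne.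

What can we say from the structures alone? The forecaster reasoned that a nitrile sulfide should be an intrinsically reactive partner. It expected that reactivity to ease the climb. The forecaster also expected the two groups on the alkyne to add some cost. For the overall change, the forecaster reasoned that two pi bonds should give way to two new bonds and a new aromatic ring. It expected the reaction to give up energy on that account. The forecaster thought the unstable nitrile sulfide should push the release further, and it expected the new sulfur-carbon bond to temper that somewhat.

Now the board needs a common footing: unless something else is named, an energy here is an electronic energy at ωB97M-V/def2-TZVP on geometries from B3LYP-D3(BJ)/def2-SVP in the gas phase, and a barrier is counted from the complex of the two partners. How high is the climb? The calculation gives a barrier of 22.1 kcal/mol in electronic energy above the complex of the two partners at ωB97M-V/def2-TZVP//B3LYP-D3(BJ)/def2-SVP in the gas phase. The blind forecast of 15.0 kcal/mol for the barrier in electronic energy above the complex of the two partners at ωB97M-V/def2-TZVP//B3LYP-D3(BJ)/def2-SVP in the gas phase was 7.1 kcal/mol too low.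

Now we keep the geometries and change the method. On the geometries optimised at B3LYP-D3(BJ)/def2-SVP, the saddle point's and those of the minima on both sides, the barrier in electronic energy above the complex of the two partners in the gas phase comes to 19.8 kcal/mol at B3LYP-D3(BJ)/def2-SVP, 20.2 kcal/mol at B3LYP-D3(BJ)/def2-TZVP, 24.2 kcal/mol at ωB97X-D/6-311+G(d,p), 23.6 kcal/mol at ωB97X-D/def2-SVP and 22.1 kcal/mol at ωB97M-V/def2-TZVP. Next we take each method in turn against the one that made the geometries. Going from B3LYP-D3(BJ)/def2-SVP to B3LYP-D3(BJ)/def2-TZVP//B3LYP-D3(BJ)/def2-SVP, in electronic energy in the gas phase, moves the barrier, counted from the complex of the two partners, by 0.3 kcal/mol, which counts as about the same. On the next line of the board, going from B3LYP-D3(BJ)/def2-SVP to ωB97X-D/def2-SVP//B3LYP-D3(BJ)/def2-SVP, in electronic energy in the gas phase, raises the barrier, counted from the complex of the two partners, by 3.8 kcal/mol. The line beneath it reads the same way: going from B3LYP-D3(BJ)/def2-SVP to ωB97X-D/6-311+G(d,p)//B3LYP-D3(BJ)/def2-SVP, in electronic energy in the gas phase, raises the barrier, counted from the complex of the two partners, by 4.4 kcal/mol.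

Four more shifts remain for the board. Going from the gas phase to a conductor-like polarizable continuum model of acetonitrile at B3LYP-D3(BJ)/def2-SVP, in electronic energy, lowers the barrier, counted from the complex of the two partners, by 1.5 kcal/mol, and going from the gas phase to the SMD (solvation model based on density) continuum model of acetonitrile at B3LYP-D3(BJ)/def2-SVP, in electronic energy, lowers the barrier, counted from the complex of the two partners, by 1.1 kcal/mol. Two of the four are still to come. Going from the gas phase to a conductor-like polarizable continuum model of toluene at B3LYP-D3(BJ)/def2-SVP, in electronic energy, moves the barrier, counted from the complex of the two partners, by 0.6 kcal/mol, which counts as about the same, and going from the gas phase to the SMD (solvation model based on density) continuum model of toluene at B3LYP-D3(BJ)/def2-SVP, in electronic energy, moves the barrier, counted from the complex of the two partners, by 0.5 kcal/mol, which counts as about the same.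

Where does the step lead? The step has a -67.5 kcal/mol reaction energy in electronic energy between the minima at the two ends of the path at B3LYP-D3(BJ)/def2-SVP in the gas phase. It also has a -74.7 kcal/mol reaction energy in electronic energy between the minima at the two ends of the path at ωB97M-V/def2-TZVP//B3LYP-D3(BJ)/def2-SVP in the gas phase. The blind forecast of -60.0 kcal/mol for the reaction energy in electronic energy between the minima at the two ends of the path at ωB97M-V/def2-TZVP//B3LYP-D3(BJ)/def2-SVP in the gas phase was 14.7 kcal/mol too high.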